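`O=[C:2]1[CH2:9][CH:4]=[CH:1][C@@H:3](c2ccccc2Cl)[O:8]1>>O=[C:2]=[O:8].Clc1ccccc1/[CH:3]=[CH:1]\[CH:4]=[CH2:9]`

`O=[C:2]1[CH2:9][CH:4]=[CH:1][C@H:3](C2CCCC2)[O:8]1>>O=[C:2]=[O:8].C1CCC(/[CH:3]=[CH:1]\[CH:4]=[CH2:9])C1`

The pair shown is made of two reactions of a single class: from left to right as drawn, a retro-hetero-Diels-Alder loss of carbon dioxide from a 3,6-dihydro-2-pyranone to a diene each time.

The 2-chlorophenyl member and the cyclopentyl member are built on one ring skeleton and give off the same small molecule, and each label marks the same atom in both. On the left-hand side stands a single molecule, a six-membered ring with one ring oxygen, a carbonyl carbon and one carbon-carbon double bond. Going round from the carbonyl, the ring runs C2, the methylene carbon C9, then C4 and C1, which share the double bond, then C3, then O8, which is bonded back to C2. On the right-hand side stand two molecules: carbon dioxide, made of C2, O8 and the carbonyl oxygen, and an open-chain diene running C3, C1, C4, C9. Two ring bonds are gone, C9-C2 and C3-O8. C9-C4 rises to a double bond, C1-C3 rises to a double bond, O8-C2 rises to a double bond, and C4-C1 drops to a single bond. The one group that is changed is the substituent on C3: a 2-chlorophenyl ring in one member, a cyclopentyl ring in the other. On each side it sits directly on an atom whose bonds change: on the left on the ring carbon that carries O8, on the right on the end carbon of the diene.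

Neither the kind of energy nor the level changes: each number is an electronic reaction energy at B3LYP-D3(BJ)/def2-SVP; a reaction energy is, for both members, the difference between the separate, relaxed molecules of the two sides, left-hand side subtracted from right-hand side; the same structures, those optimised in the gas phase, are used in both media; which member has the lower, that is the more negative, reaction energy is said only for differences above 1.0 kcal/mol.

Taken in the gas phase, the reaction energy is 0.2 kcal/mol in the 2-chlorophenyl member's case and 4.9 kcal/mol in the cyclopentyl member's: a difference of 4.7 kcal/mol, and the 2-chlorophenyl member lies lower.

In a conductor-like polarizable continuum model of acetonitrile the 2-chlorophenyl member shows a reaction energy of 2.9 kcal/mol, the cyclopentyl member one of 7.8 kcal/mol; the 2-chlorophenyl member's reaction energy is the lower of the two, by 4.9 kcal/mol.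

The cyclopentyl member's reaction energy less the 2-chlorophenyl member's equals the energy of an exchange on paper, in which the cyclopentyl member's reaction runs forwards and the 2-chlorophenyl member's backwards.

As the medium changes, the 2-chlorophenyl member's reaction energy shifts by +2.7 kcal/mol, the cyclopentyl member's by +2.9 kcal/mol; with its sign, the difference is +4.7 kcal/mol before and +4.9 kcal/mol after the change, 0.2 kcal/mol apart.

From 247 reactions of this class 300 pairs were formed and counted: by size, reaction energies shift by 3.2 kcal/mol in the median and differences change by 0.5 kcal/mol; eight in ten differences change by no more than 1.0 kcal/mol; a lower member can be named in the gas phase in 215 pairs: in the conductor-like model of acetonitrile the same member is lower in 198, the other in 1, and the call is too close in 16; this pair was itself counted.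

For one more pair from the class, estimate the difference in the conductor-like model of acetonitrile by the one in the gas phase; eight times out of ten the two lie within 1.0 kcal/mol; the ranking is kept in 198 of 215 ranked pairs; single reaction energies are shifted at least twice as much, 3.2 kcal/mol against 0.5 kcal/mol in the median; agreement between the two settings is counted; the accuracy of the continuum model is a separate matter.

This pair's own difference changes by 0.2 kcal/mol between the two settings, within the rule's 1.0 kcal/mol; the ranking is the same both times: the 2-chlorophenyl member lies lower in the gas phase and in the conductor-like model of acetonitrile.

How often such an estimate holds was counted on some computed cases of the class; for further cases it may hold less often.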